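`[Au+:1]<-1(<-[C:2](C)#[C:5]1c1cc(c(nc1[NH2:4])N)C(=O)c1c(F)cccc1F)<-[C:3]1N(C)C(=C(N1C)C)C`

Au1-C3 stays on both sides of this step. The pyridine ring stays too, with its aroyl group and its second amino group. Here is the step: `[Au+:1]<-1(<-[C:2](C)#[C:5]1c1cc(c(nc1[NH2:4])N)C(=O)c1c(F)cccc1F)<-[C:3]1N(C)C(=C(N1C)C)C>>[Au:1]([C:5]1=[C:2](C)[NH2+:4]c2c1cc(c(N)n2)C(=O)c1c(cccc1F)F)<-[C:3]1N(C(=C(C)N1C)C)C`

What happens here is the attack of an ortho heteroatom on an aryl alkyne bound to gold. I read the metal first. The ligands of Au1 at the start include a tetramethyl imidazolylidene carbene. Its other partner is the alkyne, held side-on through C2 and C5. C2 carries the methyl group and C5 carries the pyridine ring. N4 sits on that ring as an amino group. In the drawing C2-N4 forms, and Au1-C2 breaks. I also look at the new ring: it holds C2, C5 and N4 along with the pyridine carbons. The source of both geometries and energies is the neural network potential OrbMol v2. I note the terms of the calculation. The complex holds a single positive charge in all, and no counterion was included.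

The forecaster had the drawing, the kind of step, the method and a note on the starting form, and no number. The forecaster took the gold cation, held up by the strongly donating carbene at C3, to bind the alkyne side-on and make C2 electrophilic. The methyl group on C2 was taken to stabilise positive charge and favour slippage of Au1 toward C5, which N4 needed in order to reach C2, while the carbene's donation left the metal a milder acid. The forecaster judged N4 a poor nucleophile, its lone pair delocalised into a pyridine ring bearing the electron-withdrawing fluorinated aroyl ketone, with the second amino group giving some compensation. It reasoned that attack demanded twisting N4 out of conjugation and pyramidalising it, judged the endo closure tight, with the alkyne bending strongly within the forming ring, and took both points to suggest a fairly late saddle point. No proton left in this step, which gave a charged ammonium with lost aryl conjugation, and the forecaster weighed this against a pi bond turning into a sigma bond and an electron-rich vinyl gold sharing the charge, settling on mild endothermicity. At the saddle point it pictured C2-N4 as a real contact yet long against the final bond, and Au1-C2 well stretched as the metal slid onto C5.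

Now I hold that forecast up to the result. OrbMol v2 imitates ωB97M-V/def2-TZVPD, and a small network taught at that level on similar steps corrected the electronic energies. The electronic energies hold no zero-point energy. Barriers are counted from the starting form, as gas-phase electronic energy. The climb carries a 21.4 kcal/mol barrier. The path began from a single starting conformer. The guess for the barrier, 19.0 kcal/mol, lay 2.4 kcal/mol too low. Now the end point. The second minimum sits 1.7 kcal/mol above the first. I also note 19.7 kcal/mol for the reverse step. The guess for end minus start, 6.0 kcal/mol, lay 4.3 kcal/mol too high.

Now the geometry, starting at the nitrogen. C2-N4 goes from 2.24 Å at the saddle point to 1.52 Å in the second minimum. For C2-N4 at the saddle point the guess came to 1.95 Å, 0.29 Å too short. Gold next. In the first minimum Au1-C2 is 2.22 Å, at the saddle point 2.81 Å, in the second minimum 3.08 Å. For Au1-C2 at the saddle the forecast came to 2.75 Å, 0.06 Å too short. I follow the metal onto its new partner. In the first minimum Au1-C5 is 2.27 Å, at the transition state 2.09 Å, in the second minimum 2.05 Å. The angle Au1-C5-C2 reads 111° at the transition state, against 72° in the first minimum and 130° in the second minimum. Then I check the alkyne carbons. In the first minimum C5-C2 is 1.23 Å, at the transition state 1.26 Å, in the second minimum 1.34 Å. Does Au1 let go of its carbene? At the saddle point Au1-C3 measures 2.04 Å; it is 2.03 Å in the first minimum and 2.05 Å in the second minimum. The angle C3-Au1-C5 is 174° at the saddle and 177° in the second minimum. Only this step of the cycle was computed.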